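`c1(N(C(c2cnccc2)=O)C[CH:5]=[CH2:6])[c:9]cc(Br)cc1N1CCN(c2cnccn2)CC1`

Look at C5-C9 in `c1(N(C(c2cnccc2)=O)C[CH:5]=[CH2:6])[c:9]cc(Br)cc1N1CCN(c2cnccn2)CC1>>c1nccnc1N1CCN(c2cc(c[c:9]3[C@@H:5]([CH2:6])CN(C(=O)c4cccnc4)c23)Br)CC1`: that bond forms, and no bond breaks as drawn. C6-C5 is a double bond in the reactant and becomes a single bond in the product. The change drawn is a closure of a five-membered ring by an aryl radical at an allyl group.

What sits on these atoms? C9 is a carbon of the benzene ring and carries the open valence in the reactant, and its neighbour in the ring bears the amide nitrogen. That same nitrogen holds the allyl group through a methylene. C5 is the inner alkene carbon, bound to that methylene, and C6 is the terminal one. So you are joining two atoms tethered through the nitrogen. Elsewhere on the ring stand a bromine and a piperazine, which carries a pyrazine, while the carbonyl on the amide nitrogen carries a pyridine. In the product, C5 is a stereocentre and C6 is a methylene end with the open valence.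

How long is the alkene bond? Here you have C6-C5 measuring 1.33 Å at the reactant end. And how close do C5 and C9 come at the saddle point? The computation shows C5-C9 at 2.29 Å in the transition state, beside C6-C5 of length 1.35 Å at the saddle point. Then come C5-C9 measuring 1.52 Å in the path's last minimum and C6-C5 measuring 1.48 Å at the path's end.

Now, how large is the barrier? Behind both energies and geometries stands the neural network potential OrbMol v2. Gas-phase electronic energy is meant, measured from the minimum at the start of the path. The climb comes out as a barrier of 3.0 kcal/mol. And where does the step finish? You are looking at a -33.2 kcal/mol reaction energy, between the two end minima. The path was followed from a single starting conformer. The potential approximates ωB97M-V in def2-TZVPD.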